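`C/[CH:7]=[N+:6](/C)[O-:2].CC1(C)CC(C)(C)[C:5]1=[S:9]`

Notes to self, one saddle point. The ring where the bonds change has five atoms at the transition state: C7, N6, O2, C5 and S9. As drawn, the reaction is `C/[CH:7]=[N+:6](/C)[O-:2].CC1(C)CC(C)(C)[C:5]1=[S:9]>>CC1(C)CC(C)(C)[C:5]12[O:2][N:6](C)[C@H:7](C)[S:9]2`. As drawn, from left to right, this step is a 1,3-dipolar cycloaddition of a nitrone to a thiocarbonyl group.

Reading the structures: C7 carries a methyl group and a hydrogen and is double-bonded to N6, which carries a methyl group and O2. C5 belongs to a four-membered carbon ring, between two carbons that each bear two methyl groups, and it is double-bonded to S9. Two bonds form, C7-S9 and O2-C5. C7-N6 drops to a single bond, and so does S9-C5. The five atoms then make up a ring in the product, joined to the four-membered ring at C5.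

Now the questions for later me. How high is the barrier of this step? Which kind of energy is being quoted? Counted from where?

Convention first: the level is ωB97M-V/def2-TZVP//B3LYP-D3(BJ)/def2-SVP in the gas phase and the energies are given in electronic energy, unless something else is named; a barrier is counted from the separated molecules. On that footing the calculation gives a 2.2 kcal/mol barrier in electronic energy above the separated molecules at ωB97M-V/def2-TZVP//B3LYP-D3(BJ)/def2-SVP in the gas phase.

Next, the kinds of energy, one at a time. Zero-point energy is the vibrational energy a molecule keeps even in its lowest vibrational state. With it included, the saddle point has a 4.0 kcal/mol barrier in electronic energy with zero-point energy above the separated molecules at ωB97M-V/def2-TZVP//B3LYP-D3(BJ)/def2-SVP in the gas phase. For enthalpy, the computed value is a 3.1 kcal/mol barrier in enthalpy above the separated molecules at ωB97M-V/def2-TZVP//B3LYP-D3(BJ)/def2-SVP in the gas phase. Harmonic free energy brings an 18.3 kcal/mol barrier in free energy (harmonic, 1 atm) above the separated molecules at ωB97M-V/def2-TZVP//B3LYP-D3(BJ)/def2-SVP in the gas phase. Treating the low modes after Grimme gives an 18.3 kcal/mol barrier in free energy (low modes after Grimme, 1 atm) above the separated molecules at ωB97M-V/def2-TZVP//B3LYP-D3(BJ)/def2-SVP in the gas phase. Then the standard state: the harmonic treatment at the molar standard state has a 16.4 kcal/mol barrier in free energy (harmonic, 1 M) above the separated molecules at ωB97M-V/def2-TZVP//B3LYP-D3(BJ)/def2-SVP in the gas phase. The Grimme treatment at that standard state has a 16.4 kcal/mol barrier in free energy (low modes after Grimme, 1 M) above the separated molecules at ωB97M-V/def2-TZVP//B3LYP-D3(BJ)/def2-SVP in the gas phase.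

Now the starting point. Counted from the complex, the calculation has a 9.9 kcal/mol barrier in electronic energy above the complex of the two partners at ωB97M-V/def2-TZVP//B3LYP-D3(BJ)/def2-SVP in the gas phase. The same zero carries a 9.2 kcal/mol barrier in enthalpy above the complex of the two partners at ωB97M-V/def2-TZVP//B3LYP-D3(BJ)/def2-SVP in the gas phase. With the harmonic treatment at the molar standard state, this zero carries a 13.3 kcal/mol barrier in free energy (harmonic, 1 M) above the complex of the two partners at ωB97M-V/def2-TZVP//B3LYP-D3(BJ)/def2-SVP in the gas phase.

How far apart do the two zeros lie? Counted from the complex of the two partners the barrier in electronic energy at B3LYP-D3(BJ)/def2-SVP in the gas phase is 11.5 kcal/mol higher than counted from the separated molecules. Keep basis-set superposition in mind: with a double-zeta basis, partners that sit close use each other's basis functions, so the complex and the saddle point both come out a few kcal/mol too low relative to the separated molecules.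

Where does the step lead? The step has a -20.0 kcal/mol reaction energy in electronic energy between the minima at the two ends of the path at ωB97M-V/def2-TZVP//B3LYP-D3(BJ)/def2-SVP in the gas phase. The path shows a -13.3 kcal/mol reaction energy in electronic energy between the minima at the two ends of the path at B3LYP-D3(BJ)/def2-SVP in the gas phase.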